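The bonds to be made in `[N-:5]=[N+:2]=[O:7].C[C:4]#[C:6]c1cccc(F)c1>>C[c:4]1[n:5][n:2][o:7][c:6]1-c1cccc(F)c1` are O7-C6 and N5-C4. The step drawn here, read from left to right, is a 1,3-dipolar cycloaddition of nitrous oxide to an alkyne. Nitrous oxide, `[N-:5]=[N+:2]=[O:7]`, is a chain of three atoms joined by the double bonds N2-N5 and O7-N2; the formal negative charge stands on the terminal nitrogen N5, the formal positive charge stands on the central nitrogen N2, and the terminal oxygen O7 carries no formal charge. The alkyne, `C[C:4]#[C:6]c1cccc(F)c1`, holds the triple bond C6-C4 between two carbons that each bear one substituent. C4 carries a methyl group. C6 carries a phenyl ring with a fluorine atom in the meta position to the alkyne carbon. The product, `C[c:4]1[n:5][n:2][o:7][c:6]1-c1cccc(F)c1`, holds a new five-membered ring, in which C6-C4, N2-N5 and O7-N2 are all ring bonds; C4 now bears N5 and the methyl group, C6 now bears O7 and the fluorophenyl ring, and the drawing shows no formal charge. In this class two molecules meet at the saddle point; its barriers here are measured from the separated molecules, at B3LYP-D3(BJ)/def2-SVP, gas phase, on that level's own geometries and harmonic frequencies. No vibration is ever at rest; what all of them keep at absolute zero is the zero-point energy, and its change enters the barrier. The correction of +0.6 kcal/mol carries this step's electronic barrier, 24.8 kcal/mol, to the barrier with zero-point energy, 25.4 kcal/mol. With 119 of the class's steps counted the median correction is +0.6 kcal/mol; four in five range from +0.5 kcal/mol to +0.7 kcal/mol; the step told here lies inside that range. A margin of 0.1 kcal/mol around the electronic barrier plus 0.6 kcal/mol took in at least four in five of these steps: keep it for a further step. Here: 25.4 kcal/mol by the sum, 25.4 kcal/mol by the calculation: 0.0 kcal/mol apart, inside the margin.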